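Question: which bonds change in this step, between which atoms, and what barrier does the calculation give for it?

In `COC(=O)[C:8](/[CH:9]=[N:7]/C(F)F)=[N+:1]=[N-:3]>>COC(=O)[c:8]1[cH:9][n:7](C(F)F)[n:3][n:1]1`, the methyl ester group sits on C8, the difluoromethyl group sits on N7, and C9 carries a single hydrogen. The step drawn here, read from left to right, is a ring closure of an alpha-diazoimine to a 1,2,3-triazole.

The reactant is an open chain: C8 is bonded to the ester carbon, to C9 and to the diazo unit, in which N1 stands next to C8 and N3 is the terminal nitrogen. N1 bears a formal positive charge and N3 a formal negative charge. C9 is double-bonded to N7, the imine nitrogen. The product is a five-membered ring of C8, C9, N7, N3 and N1, with no formal charge on any atom. The new bond is N7-N3, which forms between the imine nitrogen and the terminal diazo nitrogen. In the ring as drawn, N7-C9 and C8-N1 each drop to a single bond and C9-C8 rises to a double bond.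

Nothing was optimised in a solvent model: the gas-phase geometries are kept, and the energy in such a model is computed on them as they are; every barrier here is an electronic energy at B3LYP-D3(BJ)/def2-SVP; as its zero a barrier has the reactant at its lowest located minimum. This step's barrier is 10.8 kcal/mol in a conductor-like polarizable continuum model of acetonitrile and 10.1 kcal/mol in the SMD (solvation model based on density) continuum model of acetonitrile; the shift with the change of model is -0.7 kcal/mol. Among the steps counted for the class, 92 in all, the shifts centre on a median of -0.6 kcal/mol, with eight of ten inside -0.7 kcal/mol to -0.4 kcal/mol; this step belongs to those counted and lies at the lower edge of that span. If a further step of this class is in question, the barrier in the SMD model of acetonitrile is estimated as the one in the conductor-like model of acetonitrile less 0.6 kcal/mol, plus or minus 0.2 kcal/mol (so far does the span reach from its median); that margin is on the change of model alone. This step's barrier by the rule is 10.8 kcal/mol less 0.6 kcal/mol, which is 10.2 kcal/mol; in the SMD model of acetonitrile the calculation finds 10.1 kcal/mol, so that 0.1 kcal/mol lies between the two, inside the margin; without the 0.6 kcal/mol of the rule the gap is 0.7 kcal/mol.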